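Notes to self on one swapped group. Start with the drawing: `Br/[CH:7]=[CH:6]/[CH:3]=[CH2:8].C[C:4]1=[CH:2]CCC1=O>>C[C@:4]12C(=O)CC[C@H:2]1[CH2:8][CH:3]=[CH:6][C@@H:7]2Br`. The diene `[CH2:8]=[CH:3]/[CH:6]=[CH:7]/Br` has bromine on C7, and C8 is its bare methylene end. The other partner, `C[C:4]1=[CH:2]CCC1=O`, is a five-membered ring ketone whose ring double bond is C2-C4. C4 stands next to the ketone carbon and carries a methyl group, while C2 carries only hydrogen. The second member uses `CO[C:4]1=[CH:2]CCC1=O` with the same diene, and there C4 carries a methoxy group. Nothing else differs.

Reading across to the product `C[C@:4]12C(=O)CC[C@H:2]1[CH2:8][CH:3]=[CH:6][C@@H:7]2Br`: C8-C2 and C7-C4 form. C2-C4 drops to a single bond, and so do C8-C3 and C6-C7, while C3-C6 rises to a double bond. A new six-membered ring of C2, C8, C3, C6, C7 and C4 ends up fused to the old five-membered ring along C2-C4. The swapped group therefore sits directly on a reacting atom, and C4 ends up with no hydrogen.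

From the structures the forecaster expected the electronic effect of the group to decide things. The forecaster reasoned that a methyl group would hardly blunt the pull of the ketone on the double bond. A methoxy group should feed an oxygen lone pair into that system and work against the pull. The forecaster expected the methyl member to have the lower barrier by a definite margin.

Barriers next. Energies are given in electronic energy at ωB97M-V/def2-TZVP//B3LYP-D3(BJ)/def2-SVP in the gas phase and a barrier is counted from the separated molecules, unless something else is named. The blind forecast that the methyl member would have the lower barrier does not hold: the barrier in electronic energy above the separated molecules at ωB97M-V/def2-TZVP//B3LYP-D3(BJ)/def2-SVP in the gas phase for the methoxy member, 20.3 kcal/mol, is lower than that for the methyl member, 22.3 kcal/mol. On the size of the gap, the blind forecast of 1.5 kcal/mol for the gap by which the methyl member would lie below the other, both barriers taken in electronic energy above the separated molecules at ωB97M-V/def2-TZVP//B3LYP-D3(BJ)/def2-SVP in the gas phase, came out 3.5 kcal/mol too large. In the calculation, the barrier in electronic energy above the separated molecules at ωB97M-V/def2-TZVP//B3LYP-D3(BJ)/def2-SVP in the gas phase of the methoxy member lies 2.0 kcal/mol below that of the methyl member.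

Now the transition states, exo in both members, with the reacting atoms forming a ring of six. Charges are IAO charges and bond orders are Wiberg bond orders in the IAO basis, at B3LYP-D3(BJ)/def2-SVP. The swapped group stands on C4. The bond to ask about next is C7-C4, then C8-C2. C8-C2 is further along than C7-C4 at the transition state of the methyl member, and at the transition state of the methoxy member, C7-C4 is less advanced than C8-C2. On how evenly the two new bonds move, the synchronicity at the transition state of the methyl member, 0.68, is larger than that at the transition state of the methoxy member, 0.43. The two members are about the same in the mean share of their change in bond order that the two forming bonds have made and the charge on C8, all at the transition state. The transition state is early in both members.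

Charges on the reacting carbons, beginning with the substituted one: the charge on C4 at the transition state of the methoxy member, 0.16 e, is more positive than that at the transition state of the methyl member, -0.03 e. At C7, the carbon bearing bromine, the charge on C7 at the transition state of the methyl member, -0.19 e, is more positive than that at the transition state of the methoxy member, -0.23 e. For C2 the calculation has a charge of -0.11 e on C2 at the transition state of the methyl member, beside a charge of -0.13 e on C2 at the transition state of the methoxy member.

Where the step ends: the reaction energy in electronic energy between the separate, relaxed molecules of the two sides at ωB97M-V/def2-TZVP//B3LYP-D3(BJ)/def2-SVP in the gas phase for the methyl member, -39.3 kcal/mol, and that for the methoxy member, -40.0 kcal/mol, are about the same. For comparison, the barrier in electronic energy above the separated molecules at B3LYP-D3(BJ)/def2-SVP in the gas phase for the methyl member, 15.0 kcal/mol, is higher than that for the methoxy member, 11.0 kcal/mol.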